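The question is this: for the step `[N-:3]=[N+:6]=[O:8].COB(OC)[C:5]#[CH:1]>>COB(OC)[c:5]1[o:8][n:6][n:3][cH:1]1`, how high is the barrier, how long are the two forming bonds at the transition state, and where on the path does that transition state stand? The forecaster saw the structures, the bonds that change, the level and the medium, and it saw no number of the calculation. The step drawn here, read from left to right, is a 1,3-dipolar cycloaddition of nitrous oxide to an alkyne. Partner A is `[N-:3]=[N+:6]=[O:8]`, which bears N3, N6 and O8, and partner B is `[CH:1]#[C:5]B(OC)OC`, which bears C1 and C5.

In partner A, N6 stands between N3 and O8. In partner B, C5 and C1 are joined by a triple bond, C5 bears the boron atom with its two methoxy groups, and C1 bears the hydrogen. The new bonds are O8-C5 and N3-C1. The product `COB(OC)[c:5]1[cH:1][n:3][n:6][o:8]1` is a five-membered ring that runs C5, O8, N6, N3, C1, with the boron group still on C5.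

The forecaster judged the dipole to be weak and reluctant. It reasoned that the oxygen end would be the poorer partner for bond formation and, probably mistakenly, that N3 would carry the nucleophilic character, which in nitrous oxide is usually assigned to the oxygen. The forecaster expected the boron group to act as a pi acceptor and make C1 the electrophilic site. The forecaster expected N3-C1 to be clearly shorter than O8-C5 at the transition state. The forecaster reasoned that the unreactive dipole and the slight stabilization of the product ring would raise the barrier. The forecaster concluded that an exothermic step with such a barrier would have a central transition state.

In the calculation, the path has a single stage. The geometry of the saddle point comes next. The optimised structure has N3-C1 measuring 1.92 Å at the transition state. The forecast of 2.12 Å for N3-C1 turned out 0.20 Å too long. For the other forming bond, the same structure has O8-C5 measuring 2.24 Å. The forecast of 2.48 Å for O8-C5 turned out 0.24 Å too long. The finished ring has N3-C1 measuring 1.37 Å at the product end of the path and O8-C5 measuring 1.34 Å.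

The next question concerns the bonds themselves, and here by bond order is meant the Wiberg bond order in the IAO basis, by charge the IAO charge, at B3LYP-D3(BJ)/def2-SVP. Of the bonds being made, the bond order of O8-C5 at the transition state, 0.25, is smaller than that of N3-C1, 0.45. Among the bonds already present in the partners, the calculation has an O8-N6 bond order of 1.44 at the transition state, an N6-N3 bond order of 2.08 and a C5-C1 bond order of 2.44. Along the path N3-C1 changes before O8-C5. N3-C1 has made 35% of its change in bond order at the transition state, and O8-C5 has made 21% of its change in bond order. The two forming bonds have made 28% of their change in bond order on average, with a synchronicity of 0.76 at the transition state. The blind forecast that the transition state would be central does not hold: the saddle point is early.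

Charge moves between the partners as well: partner B has given up 0.10 e of charge at the transition state, and partner A has taken up 0.10 e of charge at the transition state. The frontier orbitals give a view of the same pair: the gap from the HOMO of partner A to the LUMO of partner B at B3LYP-D3(BJ)/def2-SVP, 9.0 eV, is larger than the gap from the HOMO of partner B to the LUMO of partner A at B3LYP-D3(BJ)/def2-SVP, 7.2 eV.

The last question is energetic, and for it unless the sentence names something else, read every energy as electronic energy at ωB97M-V/def2-TZVP on geometries from B3LYP-D3(BJ)/def2-SVP in the gas phase and every barrier as measured from the separated molecules. Distortion comes at a price: the electronic distortion energy of partner A at B3LYP-D3(BJ)/def2-SVP in the gas phase, 30.8 kcal/mol, is larger than that of partner B, 7.4 kcal/mol. The contact of the partners brings an electronic interaction energy of -17.1 kcal/mol between the two distorted partners at the transition state at B3LYP-D3(BJ)/def2-SVP in the gas phase. Between the two ends of the step lies a -42.2 kcal/mol reaction energy in electronic energy between the separate, relaxed molecules of the two sides at ωB97M-V/def2-TZVP//B3LYP-D3(BJ)/def2-SVP in the gas phase. The height of the climb remains. On the geometries optimised at B3LYP-D3(BJ)/def2-SVP, the saddle point's and those of the minima on both sides, the barrier in electronic energy above the separated molecules in the gas phase comes to 21.0 kcal/mol at B3LYP-D3(BJ)/def2-SVP, 19.1 kcal/mol at B3LYP-D3(BJ)/6-31G(d), 27.6 kcal/mol at M06-2X/6-311+G(d,p), 24.2 kcal/mol at PBE0-D3(BJ)/def2-TZVP and 27.5 kcal/mol at ωB97M-V/def2-TZVP. The blind forecast of 25.0 kcal/mol for the barrier in electronic energy above the separated molecules at ωB97M-V/def2-TZVP//B3LYP-D3(BJ)/def2-SVP in the gas phase turned out 2.5 kcal/mol too low.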